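`COC(OC)[C@H]1C[C@@H:1]2[N:8]=[N:4][C@H:3]1[CH:7]=[N:9]2`

What does this bridged ring give up, and what is the step worth in energy?

As drawn, the dimethoxymethyl group sits on the ring carbon next to C3, and a methylene stands next to C1: `COC(OC)[C@H]1C[C@@H:1]2[N:8]=[N:4][C@H:3]1[CH:7]=[N:9]2>>COC(OC)[C@H]1C[CH:1]=[N:9][CH:7]=[CH:3]1.[N:4]#[N:8]`. As drawn, from left to right, this step is a retro-Diels-Alder loss of dinitrogen from the bridged adduct of an azine and an alkene or allene.

The reactant is one bridged bicycle of eight ring atoms, three of them nitrogen. Three two-atom bridges span its bridgehead carbons, C1 and C3: one holds the double bond between N4 and N8, one holds the double bond between C7 and N9, and one holds the two saturated carbons. Each bridgehead carries one hydrogen, and N4 and N8 carry no substituent. The product side has two molecules: dinitrogen, `[N:4]#[N:8]`, and the ring compound `COC(OC)[C@@H]1[CH:3]=[CH:7][N:9]=[CH:1]C1`. That ring has six atoms, one of them nitrogen. C3-N4 breaks and N8-C1 breaks, and these are the two bonds that are gone. No pair of atoms on the product side is joined that was unjoined in the reactant. What is new lies in bonds already present: N4-N8 rises to a triple bond, C3-C7 rises to a double bond, and C1-N9 rises to a double bond. N9-C7 drops to a single bond.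

The class is one in which one molecule becomes two; energies, geometries and harmonic frequencies alike come from B3LYP-D3(BJ)/def2-SVP, gas phase; both reaction energies are differences between the separate, relaxed molecules of the two sides, product side less reactant side; free energies are for ideal gases at 298.15 K, each species at 1 atm. In electronic energy the reaction energy is -30.0 kcal/mol, in free energy -45.3 kcal/mol: this step's correction comes to -15.3 kcal/mol. By itself the entropy term is -12.7 kcal/mol: each of the two products has translation and rotation of its own, where the one reactant had a single share; zero-point energy and thermal enthalpy make up the other -2.6 kcal/mol of the correction. Class aside, over 8,144 computed steps in which one molecule becomes two, none larger than 24 non-hydrogen atoms, the median correction is -15.1 kcal/mol, four in five from -17.1 kcal/mol to -13.3 kcal/mol; without a class to go by, the estimate is the electronic reaction energy less 15.1 kcal/mol, give or take 2.0 kcal/mol. That margin comes from the steps counted, most of which lose a small molecule, and does not hold for every class: many steps that split a molecule take off about 18 kcal/mol. Set apart as this class, 538 counted steps show a median correction of -15.3 kcal/mol, with -15.8 kcal/mol to -14.9 kcal/mol for four in five; this step lies inside that range. With the class known, take 15.3 kcal/mol off a further step's electronic reaction energy to get the one in free energy, with a margin of 0.5 kcal/mol (how far that range reaches from its median); it is the correction's spread that the margin measures: how accurate the reaction energy is at this level is another matter. The coarser rule, worked on this step, gives -45.1 kcal/mol where the calculation has -45.3 kcal/mol: 0.2 kcal/mol apart, inside the coarser rule's margin of 2.0 kcal/mol. With the class's median, -30.0 kcal/mol less 15.3 kcal/mol, the estimate for this step, -45.3 kcal/mol, meets the computed value to the tenth; of the two the class's rule lands nearer.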